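The bonds we have to make stand in `C1CC1[C:3]#[N+:7][O-:1].Cl[CH:2]=[CH2:5]>>Cl[C@@H:2]1[O:1][N:7]=[C:3](C2CC2)[CH2:5]1`: C3-C5 forms and O1-C2 forms. No pair of atoms bonded on the left comes apart on the right, so our list of bonds to break is empty. Let us see what else changes on the board. C5-C2 drops to a single bond. C3-N7 is drawn triple on the left and double on the right. The cyclopropyl ring stays on C3, the chlorine stays on C2, and C5 is the methylene end of the alkene. On the left, O1 carries a formal negative charge and N7 a formal positive charge; on the right, both are drawn neutral. O1, N7, C3, C5 and C2 make up the five-membered ring of the product.

The step drawn here, read from left to right, is a 1,3-dipolar cycloaddition of a nitrile oxide to an alkene.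

Now we turn to the energy. The saddle point and the minima on both sides are optimised at B3LYP-D3(BJ)/def2-SVP, and every other level we look at is a single point on those structures. We have two of these on the board, B3LYP/6-31G(d) and ωB97X-D/def2-TZVP. Our questions are plain. What does going to each of them do to the barrier? How high is the barrier at each level? What does the reaction energy come to at each?

What follows is electronic energy at B3LYP-D3(BJ)/def2-SVP in the gas phase, with each barrier counted from the separated molecules, wherever nothing else is named.

Let us take the shifts before the barriers themselves. Set against B3LYP-D3(BJ)/def2-SVP, B3LYP/6-31G(d)//B3LYP-D3(BJ)/def2-SVP raises the barrier, counted from the separated molecules, by 4.4 kcal/mol; both barriers are in electronic energy in the gas phase. For the remaining level, set against B3LYP-D3(BJ)/def2-SVP, ωB97X-D/def2-TZVP//B3LYP-D3(BJ)/def2-SVP raises the barrier, counted from the separated molecules, by 6.2 kcal/mol; both barriers are in electronic energy in the gas phase.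

Now the barriers themselves, with the geometry's own level at the head. Keeping the structures of the saddle point and of the minima on both sides as B3LYP-D3(BJ)/def2-SVP gave them, the barrier in electronic energy above the separated molecules in the gas phase is 9.4 kcal/mol at B3LYP-D3(BJ)/def2-SVP, 13.8 kcal/mol at B3LYP/6-31G(d) and 15.6 kcal/mol at ωB97X-D/def2-TZVP.

What about the two ends of the step, the relaxed reactants and the relaxed product? The calculation puts the step at a reaction energy of -46.8 kcal/mol between the separate, relaxed molecules of the two sides, in electronic energy at B3LYP-D3(BJ)/def2-SVP in the gas phase. Next on the board we write a reaction energy of -45.1 kcal/mol between the separate, relaxed molecules of the two sides, in electronic energy at B3LYP/6-31G(d)//B3LYP-D3(BJ)/def2-SVP in the gas phase. Beside it we write a reaction energy of -48.5 kcal/mol between the separate, relaxed molecules of the two sides, in electronic energy at ωB97X-D/def2-TZVP//B3LYP-D3(BJ)/def2-SVP in the gas phase.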